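Start from the drawing: `CC(=O)/[CH:4]=[N+:3](\C)[CH2-:8].C[C:5](C=O)=[CH2:6]>>CC(=O)[C@H:4]1[N:3](C)[CH2:8][C@:5](C)(C=O)[CH2:6]1`.

The forecaster reasoned that the acetyl group on C4 would pull charge away from that carbon. It reasoned, probably mistakenly, that C8, the bare methylene end, would then be the carbon richer in electrons; in the usual picture that carbon is C4, where the acetyl group stabilises the negative charge.

As drawn, from left to right, this step is a 1,3-dipolar cycloaddition of an azomethine ylide to an alkene. Partner A is `[CH2-:8]/[N+:3](C)=[CH:4]/C(C)=O`, which bears N3, C4 and C8, and partner B is `[CH2:6]=[C:5](C)C=O`, which bears C5 and C6.

Reading the drawing as a chemist would, C5 carries a methyl group and a formyl group, and C6 is a bare methylene end. N3 carries a methyl group, and C4 carries the acetyl group. The new bonds are C4-C6 and C8-C5, and both form in this step. The product is a five-membered ring with one nitrogen in it. In the product, C5 has four carbon neighbours.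

The forecaster expected C6 to be the electrophilic end of partner B and also the open one. It argued that C4-C6 should be the shorter of the two new bonds at the transition state. C8-C5 would have to form at a carbon already bearing a methyl and a formyl group. The forecaster judged that this would keep that bond long. The forecaster guessed a length for each of them.

For the energy, the forecaster reasoned that the acetyl group should make partner A less reactive than a bare ylide. It reasoned that the aldehyde should make partner B more reactive. The forecaster inferred a figure for the barrier from those two effects. The forecaster concluded that the transition state should be early on the way to the product.

Now the calculation. The optimised transition state has a single imaginary frequency of 258i cm-1. Of the stretching of the two forming bonds in the imaginary mode, C4-C6 makes up 65%, and of the stretching of the two forming bonds in the imaginary mode, C8-C5 makes up 35%. Along the path the bonds change in one stage.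

A chemist wants to see the new ring bonds next. Take the bond that joins the acetyl-bearing carbon to the methylene end of partner B. The path ends with C4-C6 at 1.55 Å at the product end of the path and passes on its way through C4-C6 at 2.21 Å at the transition state. The forecast of 2.20 Å for C4-C6 is 0.01 Å shorter than the calculated value and counts as a hit.

The other new bond shows C8-C5 at 1.59 Å at the product end of the path and, on the way there, C8-C5 at 2.59 Å at the transition state. On the methyl-bearing side, the forecast of 2.50 Å for C8-C5 is 0.09 Å shorter than the calculated value and counts as a hit.

The next thing to ask is how high the pass is. The level is ωB97M-V/def2-TZVP//B3LYP-D3(BJ)/def2-SVP in the gas phase, the energies are given in free energy (harmonic, 1 M) and a barrier is counted from the complex of the two partners, unless something else is named. This step's numbers are for its exo transition state. The calculation gives a 6.2 kcal/mol barrier in free energy (harmonic, 1 M) above the complex of the two partners at ωB97M-V/def2-TZVP//B3LYP-D3(BJ)/def2-SVP in the gas phase. The blind forecast of 16.0 kcal/mol for the barrier in free energy (harmonic, 1 M) above the complex of the two partners at ωB97M-V/def2-TZVP//B3LYP-D3(BJ)/def2-SVP in the gas phase lies 9.8 kcal/mol over the calculated value. Beyond the pass comes a reaction energy that comes to -40.4 kcal/mol in free energy (harmonic, 1 M) between the minima at the two ends of the path at ωB97M-V/def2-TZVP//B3LYP-D3(BJ)/def2-SVP in the gas phase.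

What the partners pay to reach the geometry of the pass is a fair question for anyone planning a synthesis. The electronic distortion energy of partner A at B3LYP-D3(BJ)/def2-SVP in the gas phase, 7.3 kcal/mol, is smaller than that of partner B, 10.2 kcal/mol. Set against that stands an electronic interaction energy of -20.8 kcal/mol between the two distorted partners at the transition state at B3LYP-D3(BJ)/def2-SVP in the gas phase.

Bond orders and charges come last. Here, by bond order is meant the Wiberg bond order in the IAO basis, by charge the IAO charge, at B3LYP-D3(BJ)/def2-SVP. Partner A has given up 0.24 e of charge at the transition state, and partner B has taken up 0.24 e of charge at the transition state. Inside the two partners, the structure carries a bond order of 1.47 for C6-C5 at the transition state and a bond order of 1.45 for C8-N3. The new bonds show a bond order of 0.37 for C4-C6 and a bond order of 0.19 for C8-C5. Along the path C8-C5 lags behind C4-C6. C4-C6 stands at 34% of its change in bond order at the transition state, and C8-C5 stands at 18% of its change in bond order. On average the two forming bonds stand at 26% of their change in bond order. The blind forecast that the transition state would be early holds: this is an early transition state.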